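`C[C:1](O)=[O:3].N[C:2](N)=[CH2:6]`

Look at what both reactions share before you look at what differs. In each, acetic acid `C[C:1](=[O:3])O` meets an alkene that carries nitrogen, and the drawn product is a ring of four atoms made of C1, O3, C6 and C2. C1-C2 forms, O3-C6 forms, C2-C6 drops to a single bond and C1-O3 drops to a single bond. At the saddle point the reacting atoms form a ring of four atoms in both cases.

What is changed? Only the group on C2. In the amino member, `C[C:1](O)=[O:3].N[C:2](N)=[CH2:6]>>C[C@@:1]1(O)[O:3][CH2:6][C:2]1(N)N`, C2 carries two amino groups; in the hydrogen member, `C[C:1](O)=[O:3].N[CH:2]=[CH2:6]>>C[C:1]1(O)[O:3][CH2:6][CH:2]1N`, one of them is replaced by hydrogen. The varied group sits directly on an atom that takes up a new bond. What does that do to the barrier, to the new bond at C2, and to the charge on C2?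

You need a convention for energies: barriers are counted from the separate reactants, each as the data set optimised it on its own; unless something else is named they are given in electronic energy, in the gas phase, at B3LYP-D3/TZVP. The energies are the RGD1 data set's own, at B3LYP-D3/TZVP; the set assigned each saddle point to its reaction with a trained classifier and reports no path followed from any of them at a DFT level; bond orders and charges are ours, at B3LYP-D3(BJ)/def2-SVP on the data set's geometries. With that in place, here is the computed effect: from the hydrogen member to the amino member the barrier in electronic energy at B3LYP-D3/TZVP in the gas phase (above the separate reactants, each as the data set optimised it on its own) goes up by 9.0 kcal/mol, from 61.2 kcal/mol to 70.2 kcal/mol.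

Now set the two saddle points side by side. The group stands on C2. The bond to ask about next is C1-C2, and the optimised structures show that C1-C2 at the transition state of the amino member, 2.04 Å, is longer than that bond at the transition state of the hydrogen member, 1.99 Å. And the other new bond, together with the atoms of the acid? There the two members are about the same in the O3-C6 distance, the charge on O3 and the charge on C1, all at the transition state.

Next come the charges, and you need to know what the word means here: by bond order is meant the Wiberg bond order in the IAO basis, by charge the IAO charge, at B3LYP-D3(BJ)/def2-SVP on the data set's geometries. Which atom do you look at? C2 itself, where the charge on C2 at the transition state of the amino member, 0.06 e, is more positive than that at the transition state of the hydrogen member, -0.18 e. Its neighbour in the alkene is C6, and for that atom the charge on C6 at the transition state of the hydrogen member, -0.04 e, is more positive than that at the transition state of the amino member, -0.07 e.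

Where does each saddle point stand between its two sides? In the calculation the transition state of the amino member is early, while the transition state of the hydrogen member is central.

Finally, compare the product side of each step with its reactants: the reaction energy in electronic energy at B3LYP-D3/TZVP in the gas phase (between the molecules of the two sides, each as the data set optimised it on its own) for the hydrogen member, 11.9 kcal/mol, is lower than that for the amino member, 16.5 kcal/mol.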